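In the substrate `c1ccc[c:8](c1F)[CH2:7]OC(=O)c1ccccc1`, the carbon C7 carries two hydrogens, one of them named H7, and is bonded to the ester oxygen and to the ring carbon C8. The ring carbon next to C8 bears fluorine. In the phthalimide oxyl `C1([N:9](C(c2c1cccc2)=O)[O:1])=O`, the oxygen O1 bears the unpaired electron and sits on N9, and N9 is bonded to two carbonyl carbons. The products as drawn are `C(=O)(c1ccccc1)O[CH:7][c:8]1c(F)cccc1` and `c12C([N:9](C(c2cccc1)=O)[OH:1])=O`. As drawn, the step is a hydrogen atom transfer to the phthalimide N-oxyl radical. H7-O1 forms and C7-H7 breaks. In the products the unpaired electron sits on C7, which keeps one hydrogen beside the ester oxygen and C8, and O1 carries the former H7. C7-C8 and N9-O1 are drawn as single bonds on both sides. Several questions are open. How long are the forming and breaking bonds at the saddle point? What lengths do the two neighbouring bonds take on each side of the step? How high does the barrier lie, and where do the products lie?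

For the two reacting bonds, the computation yields a C7-H7 length of 1.09 Å in the path's first minimum and H7-O1 at 0.98 Å at the product end of the path. The transition state shows lengths of 1.24 Å for H7-O1 and 1.32 Å for C7-H7. For the bond between C7 and the ring, the computed lengths are C7-C8 at 1.49 Å at the reactant end of the path, C7-C8 at 1.47 Å at the saddle point and C7-C8 at 1.40 Å in the path's last minimum. On the oxyl side stand N9-O1 at 1.25 Å at the path's reactant end, N9-O1 at 1.32 Å in the transition state and N9-O1 at 1.36 Å at the path's end. The energies of the step come next. For what comes now, barriers are counted from the complex of the two partners, in gas-phase free energy (298 K and 1 atm, Grimme's treatment of low modes). The origin of the energies and geometries is the neural network potential OrbMol v2. The potential stands in for ωB97M-V/def2-TZVPD. Every electronic energy includes a correction from a small network trained on similar steps at the potential's target DFT level. This transition state carries a barrier of 21.8 kcal/mol. The products carry a reaction energy that comes to 3.7 kcal/mol between the path's two minima, with the products still together as one complex. The barrier counts from one conformer and arrangement of the partners, and a lower one may exist. The drawing leaves out a hydrogen bond from the former H7 to a carbonyl oxygen (three bonds from C7), present at the end. Thermal terms come from the potential without the correction.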